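Two bonds have to be made in `c1ccc([N+:1](=[CH2:9])[O-:2])cc1.Brc1ccc([C:7]#[CH:6])cc1>>Brc1ccc([C:7]2=[CH:6][O:2][N:1](c3ccccc3)[CH2:9]2)cc1`: C9-C7 and O2-C6. Nothing drawn has to break outright, yet C9-N1 drops to a single bond, and C7-C6, drawn triple on the left, is drawn double on the right. As drawn, N1 carries a positive charge and O2 a negative one; N1 bears the phenyl group and C7 the bromophenyl group. The product holds a ring of five atoms: C7, C6, O2, N1 and C9.

The step drawn here, read from left to right, is a 1,3-dipolar cycloaddition of a nitrone to an alkyne.

What has to be known now? How high is the barrier, and which of several numbers deserves that name? Any figure needs its terms stated, and here they are: what follows is electronic energy at ωB97M-V/def2-TZVP on geometries from B3LYP-D3(BJ)/def2-SVP in the gas phase, with each barrier counted from the separated molecules, wherever nothing else is named. On those terms, the climb to the saddle point comes out as a barrier of 10.6 kcal/mol above the separated molecules, in electronic energy at ωB97M-V/def2-TZVP//B3LYP-D3(BJ)/def2-SVP in the gas phase.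

A sceptic then asks what happens once the nuclei vibrate. Next comes a barrier of 11.6 kcal/mol above the separated molecules, in electronic energy with zero-point energy at ωB97M-V/def2-TZVP//B3LYP-D3(BJ)/def2-SVP in the gas phase. Then there is a barrier of 11.4 kcal/mol above the separated molecules, in enthalpy at ωB97M-V/def2-TZVP//B3LYP-D3(BJ)/def2-SVP in the gas phase.

The free energy of activation is the difference in Gibbs free energy between the transition state and the separated starting molecules, at a stated temperature and standard state. The calculation arrives at a barrier of 22.6 kcal/mol above the separated molecules, in free energy (harmonic, 1 atm) at ωB97M-V/def2-TZVP//B3LYP-D3(BJ)/def2-SVP in the gas phase. What about the low modes? For them it has a barrier of 24.7 kcal/mol above the separated molecules, in free energy (low modes after Grimme, 1 atm) at ωB97M-V/def2-TZVP//B3LYP-D3(BJ)/def2-SVP in the gas phase. And the standard state? Here the step stands at a barrier of 20.8 kcal/mol above the separated molecules, in free energy (harmonic, 1 M) at ωB97M-V/def2-TZVP//B3LYP-D3(BJ)/def2-SVP in the gas phase, and also at a barrier of 22.8 kcal/mol above the separated molecules, in free energy (low modes after Grimme, 1 M) at ωB97M-V/def2-TZVP//B3LYP-D3(BJ)/def2-SVP in the gas phase.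

Does the number depend on the method that is applied to one fixed set of structures? Keeping the structures of the saddle point and of the minima on both sides as B3LYP-D3(BJ)/def2-SVP gave them, the barrier in electronic energy above the separated molecules in the gas phase is 5.9 kcal/mol at B3LYP-D3(BJ)/def2-SVP, 12.4 kcal/mol at B3LYP/6-31G(d), 8.0 kcal/mol at M06-2X/6-31G(d), 4.3 kcal/mol at PBE0-D3(BJ)/def2-SVP and 10.6 kcal/mol at ωB97M-V/def2-TZVP. How far does each method stand from the one that made the geometries? From B3LYP-D3(BJ)/def2-SVP to B3LYP/6-31G(d)//B3LYP-D3(BJ)/def2-SVP the barrier, counted from the separated molecules, rises by 6.5 kcal/mol; both barriers are in electronic energy in the gas phase. Next, from B3LYP-D3(BJ)/def2-SVP to M06-2X/6-31G(d)//B3LYP-D3(BJ)/def2-SVP the barrier, counted from the separated molecules, rises by 2.1 kcal/mol; both barriers are in electronic energy in the gas phase. In the third case, from B3LYP-D3(BJ)/def2-SVP to PBE0-D3(BJ)/def2-SVP//B3LYP-D3(BJ)/def2-SVP the barrier, counted from the separated molecules, falls by 1.6 kcal/mol; both barriers are in electronic energy in the gas phase.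

One question remains about the barrier: what does a surrounding continuum do to it? For the first solvent, going from the gas phase to a conductor-like polarizable continuum model of acetonitrile at B3LYP-D3(BJ)/def2-SVP, in electronic energy, raises the barrier, counted from the separated molecules, by 3.0 kcal/mol; going from the gas phase to the SMD (solvation model based on density) continuum model of acetonitrile at B3LYP-D3(BJ)/def2-SVP, in electronic energy, raises the barrier, counted from the separated molecules, by 2.0 kcal/mol. For the second solvent, going from the gas phase to a conductor-like polarizable continuum model of toluene at B3LYP-D3(BJ)/def2-SVP, in electronic energy, raises the barrier, counted from the separated molecules, by 1.6 kcal/mol; going from the gas phase to the SMD (solvation model based on density) continuum model of toluene at B3LYP-D3(BJ)/def2-SVP, in electronic energy, raises the barrier, counted from the separated molecules, by 1.2 kcal/mol.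

Where does the step lead once the ring has closed? The step has a reaction energy of -46.0 kcal/mol between the minima at the two ends of the path, in electronic energy at B3LYP-D3(BJ)/def2-SVP in the gas phase. It also has a reaction energy of -46.0 kcal/mol between the minima at the two ends of the path, in electronic energy at ωB97M-V/def2-TZVP//B3LYP-D3(BJ)/def2-SVP in the gas phase.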